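`CC(C)Oc1ccc[c:7]([N+:6]#[C-:2])c1`

C7-C2 forms and C7-N6 breaks in `CC(C)Oc1ccc[c:7]([N+:6]#[C-:2])c1>>CC(C)Oc1ccc[c:7]([C:2]#[N:6])c1`. As drawn, from left to right, this step is a rearrangement of an isocyanide to a nitrile. I read the drawing as a synthetic chemist does, atom by atom. On the left, the ring carbon C7 holds N6, with a formal plus charge, and N6 holds the terminal C2, with a formal minus charge, through a triple bond. On the right, C7 holds C2, and N6 is the terminal atom. N6 and C2 stay joined to each other, so the only change is which end sits on the ring. The isopropoxy group is untouched on both sides.

How high is the saddle point between these two structures? And when somebody quotes "the barrier" of this step, which number are they quoting? For the answer we need a convention: Unless something else is named, an energy here is an electronic energy at ωB97M-V/def2-TZVP on geometries from B3LYP-D3(BJ)/def2-SVP in the gas phase, and a barrier is counted from the reactant at its lowest located minimum. On that footing, the calculation gives a barrier of 37.2 kcal/mol in electronic energy above the reactant at its lowest located minimum at ωB97M-V/def2-TZVP//B3LYP-D3(BJ)/def2-SVP in the gas phase.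

Now the same saddle point, one kind of energy at a time. Zero-point energy is the place to start. Here the step shows a barrier of 35.5 kcal/mol in electronic energy with zero-point energy above the reactant at its lowest located minimum at ωB97M-V/def2-TZVP//B3LYP-D3(BJ)/def2-SVP in the gas phase. The next figure for the step is a barrier of 35.4 kcal/mol in enthalpy above the reactant at its lowest located minimum at ωB97M-V/def2-TZVP//B3LYP-D3(BJ)/def2-SVP in the gas phase. Then comes free energy with every vibration kept harmonic. This step has a barrier of 35.7 kcal/mol in free energy (harmonic, 1 atm) above the reactant at its lowest located minimum at ωB97M-V/def2-TZVP//B3LYP-D3(BJ)/def2-SVP in the gas phase.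

The treatment of low modes after Grimme gives each vibration an entropy between that of a harmonic oscillator and that of a free rotor, closer to the rotor the softer the vibration, while zero-point energy and enthalpy stay harmonic. With that treatment, the step has a barrier of 35.7 kcal/mol in free energy (low modes after Grimme, 1 atm) above the reactant at its lowest located minimum at ωB97M-V/def2-TZVP//B3LYP-D3(BJ)/def2-SVP in the gas phase.

The standard state is the last setting to change. The harmonic treatment then gives a barrier of 35.7 kcal/mol in free energy (harmonic, 1 M) above the reactant at its lowest located minimum at ωB97M-V/def2-TZVP//B3LYP-D3(BJ)/def2-SVP in the gas phase. The treatment after Grimme gives a barrier of 35.7 kcal/mol in free energy (low modes after Grimme, 1 M) above the reactant at its lowest located minimum at ωB97M-V/def2-TZVP//B3LYP-D3(BJ)/def2-SVP in the gas phase.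

Where does the step lead? The path ends at the nitrile `CC(C)Oc1cccc(C#N)c1`, with a reaction energy of -19.7 kcal/mol in electronic energy between the minima at the two ends of the path at ωB97M-V/def2-TZVP//B3LYP-D3(BJ)/def2-SVP in the gas phase. A second figure for these two ends is a reaction energy of -19.3 kcal/mol in electronic energy between the minima at the two ends of the path at B3LYP-D3(BJ)/def2-SVP in the gas phase.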